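Which way round does the dipole `C#[N+][S-]` add across the ring double bond of `C1=C(c2ccncc2)CCC1`, and what do the two barriers say?

In `c1cc([C:9]2=[CH:7]CCC2)ccn1` the double bond lies in a five-membered carbon ring. C9 carries the pyridine ring, attached at the position opposite its nitrogen, while C7 carries one hydrogen. In `[CH:5]#[N+:1][S-:2]` the chain has three heavy atoms: C5 at one end with its hydrogen, N1 in the middle with the formal positive charge, and S2 at the other end with the formal negative charge. Either end of the chain can go to either alkene carbon, and this gives the fork. On path 1, C5-C7 and S2-C9 form, and the product is `[CH:5]1=[N:1][S:2][C@@:9]2(c3ccncc3)CCC[C@@H:7]12`. On path 2, C5-C9 and S2-C7 form, as in `[CH:5]#[N+:1][S-:2].c1cc([C:9]2=[CH:7]CCC2)ccn1>>c1cc([C@@:9]23CCC[C@@H:7]2[S:2][N:1]=[CH:5]3)ccn1`, and the product is `[CH:5]1=[N:1][S:2][C@H:7]2CCC[C@@:9]12c1ccncc1`. C9 is bonded to S2 in the product of path 1 and to C5 in that of path 2.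

The forecaster reasoned that S2 would be the nucleophilic end of the dipole and C5 the electrophilic end. It reasoned that the occupied frontier orbital of the alkene would have its larger coefficient on C7. The forecaster thought that positive or radical character forming at C9 would be delocalized by the pyridine ring. The forecaster argued that C5 should therefore attach to C7. The same pairing should keep the stiffer new carbon-carbon bond away from the substituted C9. Path 2 would invert both effects. The forecaster expected that path 1 would have the lower barrier and that a definite margin would separate the two.

Barriers are counted from the separated molecules; unless something else is named they are given in electronic energy, in the gas phase, at ωB97M-V/def2-TZVP//B3LYP-D3(BJ)/def2-SVP. On the regiochemistry, the blind forecast that path 1 would have the lower barrier does not hold: the barrier in electronic energy above the separated molecules at ωB97M-V/def2-TZVP//B3LYP-D3(BJ)/def2-SVP in the gas phase on path 2, 6.9 kcal/mol, is lower than that on path 1, 8.3 kcal/mol. The blind forecast of 3.0 kcal/mol for the gap by which path 1 would lie below the other, both barriers taken in electronic energy above the separated molecules at ωB97M-V/def2-TZVP//B3LYP-D3(BJ)/def2-SVP in the gas phase, came out 4.4 kcal/mol too large.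

The two saddle points come next, one path at a time. The bond orders are of Wiberg's kind, in the IAO basis, at B3LYP-D3(BJ)/def2-SVP. Path 1 reaches a saddle point with 2.18 Å for C5-C7 and 3.03 Å for S2-C9 at the transition state of path 1. Along this pair of bonds, C5-C7 has covered 30% of the way to its product bond order, and S2-C9 has covered 18% of the way to its product bond order. Path 2 has its saddle point at 2.24 Å for C5-C9 and 2.74 Å for S2-C7 at the transition state of path 2. In bond order, C5-C9 has covered 28% of the way to its product bond order, and S2-C7 has covered 28% of the way to its product bond order. S2-C7 and C5-C9 are about equally far along at the transition state of path 2. Along the reaction coordinate, the transition state is early in both paths.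

The answer to the opening question comes from the barriers of the two paths. The barrier in electronic energy above the separated molecules at ωB97M-V/def2-TZVP//B3LYP-D3(BJ)/def2-SVP in the gas phase of path 2 lies 1.4 kcal/mol below that of path 1. At ωB97M-V/def2-TZVP, path 2 is favoured over path 1, of the paths computed. The levels tried divide on this verdict. For the geometry's own level, the barrier in electronic energy above the separated molecules at B3LYP-D3(BJ)/def2-SVP in the gas phase on path 1, 2.1 kcal/mol, and that on path 2, 2.7 kcal/mol, are about the same. Last come the products of the two paths, for which the reaction energy in electronic energy between the separate, relaxed molecules of the two sides at ωB97M-V/def2-TZVP//B3LYP-D3(BJ)/def2-SVP in the gas phase on path 1, -51.1 kcal/mol, and that on path 2, -51.6 kcal/mol, are about the same.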